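Two bonds have to be made and two broken in `C[C@@H:3](c1ncco1)[OH:4].CC(C)[CH:9]=[O:7]>>C[C:3](c1ncco1)=[O:4].CC(C)[CH2:9][OH:7]`: H3-C9 and H4-O7 form, H3-C3 and O4-H4 break. The step drawn here, read from left to right, is an uncatalysed transfer of two hydrogens from an alcohol to a carbonyl group.

Take the left side. In `C[C@H:3]([OH:4])c1ncco1` the carbon C3 carries four things: a methyl group, the five-membered ring, the hydroxyl oxygen O4 and the hydrogen H3. The ring holds one nitrogen, one oxygen and three carbons. H4 is the hydroxyl hydrogen on O4. In `CC(C)[CH:9]=[O:7]` the carbon C9 is double-bonded to O7 and carries an isopropyl group and one hydrogen. On the right side, `C[C:3](=[O:4])c1ncco1` has lost both H3 and H4, and C3-O4 rises to a double bond. In `CC(C)[CH2:9][OH:7]`, the former H3 sits on C9, the former H4 sits on O7, and C9-O7 drops to a single bond. So each hydrogen goes to a new atom: H3 from carbon to carbon, H4 from oxygen to oxygen. The methyl group, the ring and the isopropyl group come through as they were drawn. The drawing leaves open how the two hydrogens travel and what that costs.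

Energies are given in electronic energy at B3LYP-D3(BJ)/def2-SVP in the gas phase, unless something else is named, and a barrier is counted from the complex of the two partners. Bond orders are Wiberg bond orders in the IAO basis. The atoms to watch along the path are H3, on its way from C3 to C9, and H4, on its way from O4 to O7. Around these two hydrogens, the calculation has it that at 5% of the stretch of the path in which the bonds change the electronic energy at B3LYP-D3(BJ)/def2-SVP in the gas phase is 14.6 kcal/mol above the complex of the two partners, with H3-C9 at 1.76 Å (bond order 0.08), H4-O7 at 1.66 Å (0.11), H3-C3 at 1.11 Å (0.83), O4-H4 at 0.98 Å (0.76).

Where does the transition state lie? The transition state comes at 48% of the stretch of the path in which the bonds change. How high does the path reach there? The step faces a barrier in electronic energy above the complex of the two partners at B3LYP-D3(BJ)/def2-SVP in the gas phase that comes to 28.9 kcal/mol. Beside it stands a barrier in electronic energy above the complex of the two partners at ωB97M-V/def2-TZVP//B3LYP-D3(BJ)/def2-SVP in the gas phase that comes to 34.7 kcal/mol.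

How far have the four forming and breaking bonds changed at that point? The four forming and breaking bonds have made 47% of their change in bond order at the transition state, on average: by that measure (under 40% early, over 60% late) it is central; where it lies on the way, in per cent of the stretch, is another measure. Looking at each hydrogen in turn, is the bond it leaves any further along than the bond it is making at the transition state? At the transition state, H3-C3 and H3-C9 are about equally far along, and H4-O7 and O4-H4 are about equally far along at the transition state. And do the two hydrogens go one after the other, or do H3-C3 and O4-H4 change as a pair? Along the path H3-C3 and O4-H4 change together. The path has a single stage.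

Seen from the side of C9 and O7, at 100% of the stretch of the path in which the bonds change the electronic energy at B3LYP-D3(BJ)/def2-SVP in the gas phase is 5.7 kcal/mol above the complex of the two partners, with H3-C9 at 1.10 Å (bond order 0.90), H4-O7 at 0.97 Å (0.78), H3-C3 at 2.00 Å (0.03), O4-H4 at 1.67 Å (0.10). At 100% of that stretch the path is not yet at its end: the energy there lies 8.2 kcal/mol above the minimum at the product end of the path. The step comes out with a -2.5 kcal/mol reaction energy in electronic energy between the minima at the two ends of the path at B3LYP-D3(BJ)/def2-SVP in the gas phase.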